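`C/[N+:7]([CH2-:8])=[CH:3]\C#N.FC(F)(F)[CH:1]=[CH2:2]>>C[N:7]1[CH2:8][C@H:1](C(F)(F)F)[CH2:2][C@@H:3]1C#N`

`C/[N+:7]([CH2-:8])=[CH:3]\C#N.CC(C)(C)[CH:1]=[CH2:2]>>CC(C)(C)[C@@H:1]1[CH2:8][N:7](C)[C@H:3](C#N)[CH2:2]1`

The two reactions shown share their class: either one, taken from left to right as drawn, is a 1,3-dipolar cycloaddition of an azomethine ylide to an alkene.

The trifluoromethyl member and the tert-butyl member have the same azomethine ylide on the left-hand side. Its chain runs from the methylene end C8 through N7 to C3, with a methyl group on N7 and a cyano group on C3; N7 bears the formal positive charge and C8 the formal negative charge. Beside the ylide stands a monosubstituted alkene, with C1 as its substituted carbon and C2 as its methylene end. The right-hand side of each reaction is one molecule, a saturated five-membered ring of N7, C8, C1, C2 and C3, free of formal charges, with C1 and C3 as stereocentres. Two bonds form in both reactions: C3-C2 and C8-C1. C2-C1 drops to a single bond, and the carbon-nitrogen double bond of the ylide stands as a single bond in the ring. No link between two atoms is gone. The changed group sits on C1 on both sides of each reaction: a trifluoromethyl group in the trifluoromethyl member, a tert-butyl group in the tert-butyl member. C1 is itself an atom whose bonds change.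

The structures of reactants and products were optimised once, at B3LYP-D3(BJ)/def2-SVP, and both levels use them; lower means further towards the negative; at 1.0 kcal/mol or less apart, two reaction energies are too close to call; the four reaction energies are electronic energies, computed for the gas phase; right-hand side less left-hand side, taken between the separate, relaxed molecules of the two sides: that is either member's reaction energy. At M06-2X/def2-TZVP the trifluoromethyl member shows a reaction energy of -62.6 kcal/mol, the tert-butyl member one of -60.8 kcal/mol; the trifluoromethyl member's reaction energy is the lower of the two, by 1.8 kcal/mol. Taken at ωB97M-V/def2-TZVP, the reaction energy is -67.1 kcal/mol in the trifluoromethyl member's case and -65.5 kcal/mol in the tert-butyl member's: the trifluoromethyl member is lower in reaction energy by 1.6 kcal/mol. On paper, the tert-butyl member's reaction forwards and the trifluoromethyl member's backwards add up to an exchange, whose energy is the tert-butyl member's reaction energy less the trifluoromethyl member's. The trifluoromethyl member's reaction energy shifts by -4.5 kcal/mol between M06-2X/def2-TZVP and ωB97M-V/def2-TZVP; the tert-butyl member's shifts by -4.7 kcal/mol; the difference reads +1.8 kcal/mol at M06-2X/def2-TZVP and +1.6 kcal/mol at ωB97M-V/def2-TZVP and so changes by 0.2 kcal/mol. In this class, where 603 pairs of 487 reactions are counted, 0.3 kcal/mol is the median size of a difference's change, 4.4 kcal/mol that of a reaction energy's shift; in eight pairs out of ten the change is 0.7 kcal/mol or less; ranking is possible at M06-2X/def2-TZVP for 473 pairs: at ωB97M-V/def2-TZVP the ranking comes out the same in 445, opposite in none, too close to call in 28; the pairs counted for the class include this pair. For a pair of the class that was not counted, the difference at ωB97M-V/def2-TZVP can be put equal to the one at M06-2X/def2-TZVP, a rule that is off by 0.7 kcal/mol or less eight times out of ten; the ranking is kept in 445 of 473 ranked pairs; a difference changes by 0.3 kcal/mol in the median, a reaction energy on its own shifts by 4.4 kcal/mol: at least twice as much; whether either level is right in itself, these counts do not say. In this pair the difference changes by 0.2 kcal/mol, within the rule's 0.7 kcal/mol; and the trifluoromethyl member keeps the lower reaction energy from M06-2X/def2-TZVP to ωB97M-V/def2-TZVP.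

How often such an estimate holds was counted on some computed cases of the class; for further cases it may hold less often.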